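Start with what the forecaster could see, and what not. It saw the drawn reactant `C#[C:2][C:3](=O)[O:9][C:4](=O)O`, the two products `C#[C:2][C:4](=O)O` and `O=[C:3]=[O:9]`, and the list of bonds that change. It saw no number of the calculation. You can read the same things off the drawing. In the reactant C2 is bonded to C3, C3 to O9, and O9 to C4, which carries a hydroxyl group. In the products C2 is bonded to C4, while C3 and O9 belong to carbon dioxide. So C4-C2 forms, C3-C2 breaks and C4-O9 breaks. The reacting atoms C2, C3, O9 and C4 form a ring of four atoms at the transition state.

What did the forecaster make of that? The forecaster reasoned that a rearrangement through four centres should be costly, because the migrating carbon would have to bridge two centres at once with poor overlap. It expected the alkynyl group to make C2 a better migrating carbon than a saturated one would be. The forecaster thought that the hydroxyl group would help C4 to receive the incoming carbon. In the forecaster's view these helps would only moderate the cost, so it expected a high barrier all the same. On geometry, the forecaster pictured the forming C4-C2 bond as long and the breaking C4-O9 bond as clearly stretched beyond a normal single bond. It reasoned that making and breaking would both stand about in the middle, so the transition state should be central.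

The RGD1 data set reports no path followed from this saddle point at a DFT level; it assigned the saddle point to this reaction with a trained classifier. The saddle point and the energies are the set's: electronic energies at B3LYP-D3/TZVP in the gas phase, each side as the set optimised it, each molecule on its own. Ours, at B3LYP-D3(BJ)/def2-SVP on the set's geometries, are the bond orders (Wiberg, IAO basis) and the IAO charges.

Now look at the ring itself. How close has C2 come to C4? The optimised saddle point has C4-C2 at 1.76 Å at the transition state, and the forecast of 2.05 Å for C4-C2 came out 0.29 Å too long. And the carbon-oxygen bond that breaks? The same structure shows C4-O9 at 1.86 Å. On this second distance: the forecast of 1.75 Å for C4-O9 came out 0.11 Å too short, which counts as a hit. The third ring bond stands as C3-C2 at 1.66 Å.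

How far has each bond come? Here the bond orders speak: C4-C2 has made 52% of its change in bond order, and C4-O9 has made 65% of its change in bond order. For the bond from C2 to the departing fragment, C3-C2 has made 36% of its change in bond order. You can also take the three as one figure: on average the three forming and breaking bonds stand at 51% of their change in bond order. The blind forecast that the transition state would be central holds: the transition state is central.

That leaves the energies. For the balance between the two sides the calculation gives a reaction energy of -18.0 kcal/mol. The way back has a 75.1 kcal/mol reverse barrier above the separate products. And how high is the forward climb? The saddle point stands at a barrier of 57.1 kcal/mol above the reactant; the blind forecast of 45.0 kcal/mol for the barrier came out 12.1 kcal/mol too low.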